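The part that moves is a single bond joining a pair of aromatic ring systems, and you asked: which of these molecules is the harder to turn about that bond? Here is molecule A, `O=c1ccc2c(c[c:8]([OH:2])[c:6](-[c:1]3[c:4]4c(c(O)c[c:9]3[OH:5])c(=O)cc(-c3ccccc3)[o:10]4)[cH:3]2)o1`, which turns about C1-C6, and here is molecule B, `c1c[cH:14][c:19]2c(c1)cc[cH:20][c:16]2-[c:15]1[c:11]([OH:13])ccc2ccc[n:17][c:18]21`, which turns about C15-C16. Each shows a biaryl-type turn through the plane. In both, the moving bond links aromatic carbons, and each of its ends has a ring atom on either side. The ring systems differ: in molecule A, C1 sits in the benzene ring of a flavone skeleton with a phenyl group at its far end, and C6 sits in the benzene ring of a coumarin; in molecule B, C15 sits in a quinoline and C16 in a naphthalene. A neural network potential named OrbMol v2 yielded both geometries and energies. Start with the flanking atoms, the ones that have to pass each other. Of the four atoms beside the axis of molecule A, C9 bears a hydroxy group, C4 belongs to a fused ring, C8 bears a hydroxy group and C3 bears a hydrogen. Which meets which? In the flat form of molecule A C9 lines up with C3, and C4 with C8. The twist about C1-C6 of molecule A is about 70° before the turn, 3° in the transition state and about 70° after the turn, and at the transition state the torsion angle C9-C1-C6-C8 of molecule A comes to 180°. Now read each edge in turn. On the edge where C9 of molecule A faces C3, the closest contact at the transition state is O5···H3 at 1.87 Å. Before the turn the contact H2···O10 of molecule A is 2.8 Å, at the saddle point 1.6 Å, after the turn 2.8 Å. How does the frame give way? C1-C6 of molecule A is 1.49 Å before the turn, 1.53 Å in the transition structure and 1.49 Å after the turn, and the angle C4-C1-C6 of molecule A is 121° before the turn, 128° in the transition structure and 121° after the turn. Now do the same for the second drawing, where N17 is the quinoline nitrogen, bonded to C18. Around C15-C16 of molecule B, C11 bears a hydroxy group, C18 belongs to a fused ring, C19 belongs to a fused ring and C20 bears a hydrogen. And on this axis, which atoms pair off? Going through the plane brings C11 of molecule B past C20 and C18 past C19. The twist of one ring against the other of molecule B moves from about 75° through 16° at the saddle to about 75°, and at the transition state the torsion angle C11-C15-C16-C19 of molecule B comes to 161°. Again take the edges separately. At the transition state, where C11 of molecule B meets C20, O13···H20 is down to 2.02 Å. Where C18 of molecule B passes C19, N17···H14 closes to 2.07 Å in the transition state. And the frame? At the transition state C15-C16 of molecule B comes to 1.52 Å; it is 1.49 Å before the turn and 1.49 Å after the turn, and the angle C15-C16-C19 of molecule B reads 131° at the saddle point, against 121° before the turn and 121° after the turn. Now the energies. Gas-phase electronic energy is meant, counted from the first minimum. The first turn climbs over a saddle point 24.1 kcal/mol above the start for molecule A, and the second demands a barrier of 32.8 kcal/mol for molecule B. One starting conformer of each molecule was followed. The end of molecule A lies at 0.4 kcal/mol against the start, which counts as level, and end minus start of molecule B is 0.0 kcal/mol, too little to call one the lower. The potential imitates ωB97M-V in def2-TZVPD. Each path begins and ends on the same drawing. Each molecule has a single computed transition state here, and more may exist. That brings us back to your opening question. Molecule B has the higher barrier, 8.7 kcal/mol above that of molecule A. Keep both pairs of ring systems in view as you read that gap. These are different molecules, so a gap in barrier need not come from the axis alone.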